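The forecaster thought at once of a bicyclic skeleton that would unravel into a conjugated five-membered ring. The reactant `C[C:2]1=[CH:6][C:8]2(C)N[N:3]12` has C8 as a saturated carbon that carries a methyl group. C8 belongs to a four-membered ring with C2, C6 and N3, and to a three-membered ring with N3 and the nitrogen that bears hydrogen. The C8-N3 bond is the edge that the two rings share. When C8-N3 breaks, both small rings open and the five-membered ring of `Cc1cc(C)[nH]n1` remains.

Where on the path would the transition state lie? The forecaster reasoned that opening two small rings at once and reaching a conjugated ring should release a great deal of energy. It reasoned that such a step should commit to opening soon after the stretch begins, so the transition state was expected to be early. The ring was expected to look still bicyclic at that point.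

How high would the climb be? The forecaster argued that the lone pair on N3 and the neighbouring nitrogen should steady a growing positive character at C8, and that the methyl group on C8 should help as well. The stretch was expected to be polarised, with electrons going toward N3. The forecaster concluded that the nitrogen lone pairs would offer an open route and that the barrier would stay low.

How long would the breaking bond be at the top? The forecaster assumed an ordinary carbon-nitrogen single bond at the start. It reasoned that an early saddle point should show this bond stretched but still recognisable.

Now the geometry from the calculation. The calculation gives a C8-N3 distance of 1.46 Å at the reactant end of the path, and the saddle point shows a C8-N3 distance of 1.90 Å at the transition state. The motion across the top has a single imaginary frequency of 819i cm-1, and along the path the bonds change in one stage.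

How far have the bonds changed there? For what comes next, the charges are IAO charges and the bond orders are of Wiberg's kind, in the IAO basis, at B3LYP-D3(BJ)/def2-SVP. The saddle point has C8-N3 with a bond order of 0.46 at the transition state, and C8-N3 has made 61% of its change in bond order. Around the ring the calculation finds C8-C6 with a bond order of 1.00, C2-C6 with a bond order of 1.61 and C2-N3 with a bond order of 1.16.

Is the stretch polarised? The calculation starts from C8 with a charge of 0.23 e at the reactant end of the path and N3 with a charge of -0.25 e. At the top it gives C8 with a charge of 0.34 e at the transition state and N3 with a charge of -0.40 e.

What does the opening cost, and what does it give back? On the convention, what follows is electronic energy at M06-2X/def2-TZVP on geometries from B3LYP-D3(BJ)/def2-SVP in the gas phase wherever nothing else is named, with each barrier counted from the minimum at the reactant end of the path. The calculation gives a barrier of 26.4 kcal/mol in electronic energy above the minimum at the reactant end of the path at M06-2X/def2-TZVP//B3LYP-D3(BJ)/def2-SVP in the gas phase. Seen across the methods, on this one geometry the barrier in electronic energy above the minimum at the reactant end of the path in the gas phase comes to 23.2 kcal/mol at B3LYP-D3(BJ)/def2-SVP, 24.5 kcal/mol at ωB97M-V/def2-TZVP and 26.4 kcal/mol at M06-2X/def2-TZVP. For the whole step the calculation gives a reaction energy of -77.3 kcal/mol in electronic energy between the minima at the two ends of the path at M06-2X/def2-TZVP//B3LYP-D3(BJ)/def2-SVP in the gas phase.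

The guesses can now be taken one at a time. On the length of the breaking bond, the blind forecast of 1.95 Å for C8-N3 at the transition state came out 0.05 Å too long, which counts as a hit. On the place of the saddle point along the path, the blind forecast that the transition state would be early does not hold: this is a late transition state. On the height of the climb, the blind forecast of 14.0 kcal/mol for the barrier in electronic energy above the minimum at the reactant end of the path at M06-2X/def2-TZVP//B3LYP-D3(BJ)/def2-SVP in the gas phase came out 12.4 kcal/mol too low.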